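How high is the barrier for `CC(C)C[C:2]#[N+:6][CH2-:5].CN(C)[C:8]#[N:9]>>CC(C)C[C:2]1=[N:6][CH2:5][N:9]=[C:8]1N(C)C`, and what happens to that number when I change the level of theory?

Let us begin with the bonds that have to be made, C2-C8 and C5-N9, and then place them on the structures. C2 is the carbon that carries the branched alkyl chain, N6 stands next to it, and C5 is the methylene end, with a formal positive charge on N6 and a formal negative charge on C5. In the other molecule, C8 carries the dimethylamino group and N9 is the terminal nitrogen of the cyano group. The two ends of the ylide, C2 and C5, each take one end of the cyano group. Two bonds form, and no bond is drawn as breaking outright. The C8-N9 triple bond is drawn as a double bond in the product, and the triple bond of the ylide likewise becomes a double bond there. The atoms C2, C8, N9, C5 and N6 make up a five-membered ring in the product, and the formal charges are gone.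

As drawn, from left to right, this step is a 1,3-dipolar cycloaddition of a nitrile ylide to a cyano group.

Now to your question. The saddle point of this step and the minima on both sides were optimised at B3LYP-D3(BJ)/def2-SVP in the gas phase. Every other level here is a single point on those geometries: the atoms stay where that optimisation left them, and the energy is worked out anew. Three questions are open. What does each of the other three levels do to the barrier? How high is the barrier at each level? And how much energy does the whole step release?

For what comes next, the level is B3LYP-D3(BJ)/def2-SVP in the gas phase, the energies are given in electronic energy and a barrier is counted from the separated molecules, unless something else is named.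

Take the shifts ahead of the barriers themselves. Start with the level that differs in its basis set alone: from B3LYP-D3(BJ)/def2-SVP to B3LYP-D3(BJ)/6-31G(d)//B3LYP-D3(BJ)/def2-SVP the barrier, counted from the separated molecules, falls by 2.1 kcal/mol; both barriers are in electronic energy in the gas phase. The next level keeps that new basis set and has another functional: from B3LYP-D3(BJ)/def2-SVP to M06-2X/6-31G(d)//B3LYP-D3(BJ)/def2-SVP the barrier, counted from the separated molecules, moves by 0.0 kcal/mol: the two values count as about the same; both barriers are in electronic energy in the gas phase. The remaining level differs in both functional and basis set: from B3LYP-D3(BJ)/def2-SVP to ωB97X-D/6-311+G(d,p)//B3LYP-D3(BJ)/def2-SVP the barrier, counted from the separated molecules, rises by 2.3 kcal/mol; both barriers are in electronic energy in the gas phase.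

And the barriers themselves? With the saddle point and the minima on both sides kept as optimised at B3LYP-D3(BJ)/def2-SVP, the barrier in electronic energy above the separated molecules in the gas phase comes to 5.3 kcal/mol at B3LYP-D3(BJ)/def2-SVP, 3.2 kcal/mol at B3LYP-D3(BJ)/6-31G(d), 5.3 kcal/mol at M06-2X/6-31G(d) and 7.6 kcal/mol at ωB97X-D/6-311+G(d,p).

Now the far end of the path, with the product set against the starting molecules. The calculation gives a reaction energy of -68.9 kcal/mol at B3LYP-D3(BJ)/def2-SVP in the gas phase, in electronic energy, between the separate, relaxed molecules of the two sides. Next comes a reaction energy of -71.6 kcal/mol at B3LYP-D3(BJ)/6-31G(d)//B3LYP-D3(BJ)/def2-SVP in the gas phase, in electronic energy, between the separate, relaxed molecules of the two sides. The step then stands at a reaction energy of -75.3 kcal/mol at M06-2X/6-31G(d)//B3LYP-D3(BJ)/def2-SVP in the gas phase, in electronic energy, between the separate, relaxed molecules of the two sides. The series closes with a reaction energy of -73.3 kcal/mol at ωB97X-D/6-311+G(d,p)//B3LYP-D3(BJ)/def2-SVP in the gas phase, in electronic energy, between the separate, relaxed molecules of the two sides.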